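Put yourself in the forecaster's seat. It could see the structures and the bonds that change, and it could see no computed energy, length or charge. Here is the step: `C[C:3](C)=[S+:1][O-:8].CCC[C:9]#[C:7]C>>CCC[C:9]1=[C:7](C)[O:8][S:1][C:3]1(C)C`. As drawn, from left to right, this step is a 1,3-dipolar cycloaddition of a sulfine (a thiocarbonyl oxide) to an alkyne. Partner A is `C[C:3](C)=[S+:1][O-:8]`, which bears S1, C3 and O8, and partner B is `C[C:7]#[C:9]CCC`, which bears C7 and C9.

Read the drawing with me. In partner A, S1 stands between C3 and O8, and C3 carries two methyl groups. S1 bears a formal positive charge and O8 a formal negative one. In partner B, a triple bond joins C7, which carries a methyl group, to C9, which carries a propyl group. Two bonds form, C3-C9 and O8-C7, and a five-membered ring closes.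

What would you make of this with no computer at hand? The forecaster reasoned that an alkyne with only alkyl groups would give a mediocre orbital match with the sulfine. It expected a further cost from bending the linear alkyne toward the ring. It expected another from building a quaternary centre at C3 next to the propyl group on C9. The forecaster thought the sulfine would be a weak dipole. The forecaster judged the height of the barrier from these costs.

And the two new bonds? The forecaster reasoned that the smaller oxygen end would bring O8 in close to C7. It expected C3-C9 to stay long. It guessed a length for each of the two bonds. The forecaster pictured both bonds partly formed and the alkyne partly bent, and it concluded that the transition state would be central.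

Now to the calculation. The transition state you meet there has a single imaginary frequency of 412i cm-1. The path has a single stage.

How long are the forming bonds? The optimised structure has C3-C9 measuring 2.25 Å at the transition state. The forecast of 2.30 Å for C3-C9 came out 0.05 Å too long, which counts as a hit. And the second one? In the same structure you find O8-C7 measuring 2.16 Å. The forecast of 2.05 Å for O8-C7 came out 0.11 Å too short, which counts as a hit. In the closed ring the two bonds come to C3-C9 measuring 1.53 Å at the product end of the path and O8-C7 measuring 1.37 Å.

Now the energies. Energies are given in electronic energy at ωB97M-V/def2-TZVP//B3LYP-D3(BJ)/def2-SVP in the gas phase, unless something else is named, and a barrier is counted from the complex of the two partners. For the whole step the calculation arrives at a reaction energy in electronic energy between the minima at the two ends of the path at ωB97M-V/def2-TZVP//B3LYP-D3(BJ)/def2-SVP in the gas phase that comes to -39.5 kcal/mol. What does a continuum medium do to the climb? Going from the gas phase to the SMD (solvation model based on density) continuum model of acetonitrile at B3LYP-D3(BJ)/def2-SVP, in electronic energy, raises the barrier, counted from the complex of the two partners, by 1.8 kcal/mol. Going from the gas phase to the SMD (solvation model based on density) continuum model of toluene at B3LYP-D3(BJ)/def2-SVP, in electronic energy, moves the barrier, counted from the complex of the two partners, by 1.0 kcal/mol, which counts as about the same. Now the climb itself, level by level. With the saddle point and the minima on both sides kept as optimised at B3LYP-D3(BJ)/def2-SVP, the barrier in electronic energy above the complex of the two partners in the gas phase comes to 24.4 kcal/mol at B3LYP-D3(BJ)/def2-SVP, 26.6 kcal/mol at B3LYP/6-31G(d), 29.3 kcal/mol at B3LYP-D3(BJ)/def2-TZVP, 29.3 kcal/mol at ωB97X-D/6-311+G(d,p) and 30.8 kcal/mol at ωB97M-V/def2-TZVP. The blind forecast of 24.0 kcal/mol for the barrier in electronic energy above the complex of the two partners at ωB97M-V/def2-TZVP//B3LYP-D3(BJ)/def2-SVP in the gas phase came out 6.8 kcal/mol too low.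

That leaves the look of the transition state. One convention for what comes next: the bond orders are of Wiberg's kind, in the IAO basis and the charges are IAO charges, at B3LYP-D3(BJ)/def2-SVP. How much charge has crossed between the partners? Partner A has taken up 0.06 e of charge at the transition state, and partner B has given up 0.06 e of charge at the transition state. Take O8 on its own: the path opens with O8 with a charge of -0.81 e at the reactant end of the path and arrives at O8 with a charge of -0.72 e at the transition state.

Then the bonds. The two forming ones show a bond order of 0.34 for C3-C9 and a bond order of 0.28 for O8-C7. Inside the partners you read a bond order of 1.28 for C3-S1, a bond order of 2.40 for C9-C7 and a bond order of 1.13 for S1-O8. How far along the way is that? C3-C9 has covered 34% of the way to its product bond order, and O8-C7 has covered 27% of the way to its product bond order. On average the two forming bonds stand at 31% of their change in bond order. The step comes with a synchronicity of 0.88 at the transition state. Look at the motion across the top as well: C3-C9 makes up 56% of the stretching of the two forming bonds in the imaginary mode, and O8-C7 makes up 44% of the stretching of the two forming bonds in the imaginary mode. The blind forecast that the transition state would be central does not hold: this is an early transition state.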